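In `CC(=O)N(C)[C:6](=[CH2:4])[CH2:2][S@@:9](C)=[O:3]>>CC(=O)N(C)[C:6]([CH2:4][O:3][S:9]C)=[CH2:2]`, C4-O3 forms and C2-S9 breaks in the same step, and at the transition state the reacting atoms C4, C6, C2, S9 and O3 form a ring of five atoms. The reactant is a sulfoxide in which the sulfur atom S9 is a stereocentre as drawn; it bears the oxygen O3, a methyl group and the methylene carbon C2. C2 is joined to C6, an alkene carbon whose partner in the double bond is the terminal methylene carbon C4. C6 is the substituted reacting atom: it also carries an amide nitrogen, and that nitrogen bears a methyl group and an acetyl group, which makes the reactant an enamide as well. No group other than hydrogen sits on C2 or C4. The alkene shifts in this step: C6-C2 rises to a double bond and C4-C6 drops to a single bond. S9-O3 drops to a single bond. The product is a sulfenate ester, in which O3 links C4 to S9, C4 is a saturated methylene carbon, C2 is the new terminal alkene carbon, and S9 is no longer drawn as a stereocentre.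

This reaction's class has a card (a summary in numbers, counted over reactions of one class), which rests on 32 reactions of our own computing; each is, as drawn, a [2,3]-sigmatropic rearrangement of an allylic sulfoxide or selenoxide (the Mislow-Evans type); without exception they start from an allyl methyl sulfoxide with a group on the middle carbon or an (E) group on the far end carbon of the allyl part, or a sulfoxide with an unsubstituted allyl group and a carbon group other than methyl on sulfur; each holds 11 to 15 non-hydrogen atoms in all. Electronic energies throughout, at ωB97M-V/def2-TZVP//B3LYP-D3(BJ)/def2-SVP in the gas phase; barriers are measured from the minimum at the reactant end of the path. The barriers on the card centre on a median of 24.4 kcal/mol and, for eight of ten, stay between 23.0 kcal/mol and 26.3 kcal/mol. On its own members, one left out at a time, the card's estimate errs by 1.3 kcal/mol on the mean and stays within two kcal/mol for 81% of them. For this reaction, left out of the count, the card says 24.3 kcal/mol. For this reaction the calculation gives a barrier of 26.2 kcal/mol. This reaction's barrier falls at the upper edge of the span of eight of ten of the card's barriers, within 0.1 kcal/mol of that end. At 1.9 kcal/mol too low, the estimate's miss is larger than the card's mean error of 1.3 kcal/mol. At the saddle point, in eight of ten of the card's reactions C4-O3 measures between 2.03 Å and 2.13 Å; the card's estimate is 2.06 Å, the calculated length 2.04 Å; in eight of ten of the card's reactions C2-S9 measures between 2.44 Å and 2.61 Å; the card's estimate is 2.48 Å, the calculated length 2.51 Å.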